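The bonds to make in `CC[C:3](C)=[N+:5]=[N-:9].C/[CH:4]=[CH:8]\CC#N>>CC[C@@:3]1(C)[N:5]=[N:9][C@H:4](C)[C@@H:8]1CC#N` are C3-C8 and N9-C4. Nothing is broken outright. C3-N5 drops to a single bond, and C8-C4 drops to a single bond. C3 carries a methyl and an ethyl group, N5 is the central nitrogen and N9 is the terminal one. On the other partner, C4 carries a methyl group and C8 carries a cyanomethyl group. The product holds a five-membered ring of C3, N5, N9, C4 and C8.

The step drawn here, read from left to right, is a 1,3-dipolar cycloaddition of a diazo compound to an alkene.

At the saddle point the reacting atoms form a ring of five. That saddle point and the minima on both sides were optimised at B3LYP-D3(BJ)/def2-SVP. Two further levels are single points on those geometries: B3LYP-D3(BJ)/6-31G(d) and PBE0-D3(BJ)/def2-TZVP. I have three questions. What does a change of level do to the barrier? How high is the barrier at each level? What is the reaction energy at each level? Here the level is B3LYP-D3(BJ)/def2-SVP in the gas phase, energies are told in electronic energy and a barrier is measured from the separated molecules, save where something else is named.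

I take B3LYP-D3(BJ)/6-31G(d) first. Set against B3LYP-D3(BJ)/def2-SVP, B3LYP-D3(BJ)/6-31G(d)//B3LYP-D3(BJ)/def2-SVP lowers the barrier, counted from the separated molecules, by 1.2 kcal/mol; both barriers are in electronic energy in the gas phase. Then I move to PBE0-D3(BJ)/def2-TZVP. Set against B3LYP-D3(BJ)/def2-SVP, PBE0-D3(BJ)/def2-TZVP//B3LYP-D3(BJ)/def2-SVP raises the barrier, counted from the separated molecules, by 1.9 kcal/mol; both barriers are in electronic energy in the gas phase.

That settles the shifts. Now I want the barriers themselves, starting from the geometry's own level. The calculation gives a barrier of 7.8 kcal/mol at B3LYP-D3(BJ)/def2-SVP in the gas phase, in electronic energy, above the separated molecules. Next comes a barrier of 6.6 kcal/mol at B3LYP-D3(BJ)/6-31G(d)//B3LYP-D3(BJ)/def2-SVP in the gas phase, in electronic energy, above the separated molecules. For the remaining single point I write down a barrier of 9.7 kcal/mol at PBE0-D3(BJ)/def2-TZVP//B3LYP-D3(BJ)/def2-SVP in the gas phase, in electronic energy, above the separated molecules.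

Now the other end of the step: the ring product set against the two starting molecules. I keep the same order of levels. I begin with a -36.0 kcal/mol reaction energy at B3LYP-D3(BJ)/def2-SVP in the gas phase, in electronic energy, between the separate, relaxed molecules of the two sides. Next comes a -39.0 kcal/mol reaction energy at B3LYP-D3(BJ)/6-31G(d)//B3LYP-D3(BJ)/def2-SVP in the gas phase, in electronic energy, between the separate, relaxed molecules of the two sides. I close on a -40.8 kcal/mol reaction energy at PBE0-D3(BJ)/def2-TZVP//B3LYP-D3(BJ)/def2-SVP in the gas phase, in electronic energy, between the separate, relaxed molecules of the two sides.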